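Here is the step on the board, and I want you to read it from left to right with me: `COc1ccc[c:6]([CH-:1][O:4][CH2:2][CH:9]=[CH2:5])c1>>COc1ccc[c:6]([C@@H:1]([CH2:5][CH:9]=[CH2:2])[O-:4])c1`. The forecaster's first thought was that the anionic carbon C1 should attack the alkene end at C5. Before we follow that thought, check the drawing for yourself. What is bonded to what on the left? C1 carries the negative charge and is bonded to the aryl carbon C6 and to O4. O4 is bonded to C2, C2 is bonded to C9, and C9 is double-bonded to the terminal carbon C5. The methoxy group sits on the ring, meta to C6. What has changed on the right? C5-C1 forms, C2-O4 breaks, C9-C2 rises to a double bond and C5-C9 drops to a single bond. The negative charge now stands on O4, and you have an alkoxide. As drawn, from left to right, this step is a [2,3]-Wittig rearrangement.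

What did the forecaster make of the energy? The forecaster reasoned, mistakenly, that a strong carbon-carbon single bond would replace a weaker carbon-oxygen bond (the two kinds of bond are ordinarily of similar strength, and what drives a Wittig rearrangement is the move of the negative charge from carbon to oxygen). The forecaster concluded that the step should be strongly downhill. A free anion on such a step should meet a moderate barrier. The forecaster expected the aryl ring to stabilise the starting anion and to keep that barrier from being lower. And where should the transition state lie? The forecaster reasoned that a step this downhill should have an early transition state, close to the reactant. It expected the forming C5-C1 bond to be still long, with C1 only starting its approach. It expected the breaking C2-O4 bond to be stretched but still near a bonded distance.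

Now turn to the calculation: what follows is electronic energy at ωB97X-D/def2-TZVP on geometries from B3LYP-D3(BJ)/def2-SVP in the gas phase, with each barrier counted from the minimum at the reactant end of the path, wherever nothing else is named. How high is the barrier, then? On the geometries optimised at B3LYP-D3(BJ)/def2-SVP, the saddle point's and those of the minima on both sides, the barrier in electronic energy above the minimum at the reactant end of the path in the gas phase comes to 3.3 kcal/mol at B3LYP-D3(BJ)/def2-SVP, 3.5 kcal/mol at B3LYP/6-31G(d), 2.5 kcal/mol at B3LYP-D3(BJ)/6-31G(d), 7.0 kcal/mol at ωB97X-D/6-311+G(d,p) and 7.6 kcal/mol at ωB97X-D/def2-TZVP. The blind forecast of 14.0 kcal/mol for the barrier in electronic energy above the minimum at the reactant end of the path at ωB97X-D/def2-TZVP//B3LYP-D3(BJ)/def2-SVP in the gas phase turned out 6.4 kcal/mol too high.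

And the two ends of the path? Between them lies a -26.7 kcal/mol reaction energy between the minima at the two ends of the path, in electronic energy at ωB97X-D/def2-TZVP//B3LYP-D3(BJ)/def2-SVP in the gas phase. What happens if you surround the anion with a continuum? At B3LYP-D3(BJ)/def2-SVP, in electronic energy, the SMD (solvation model based on density) continuum model of acetonitrile in place of the gas phase raises the barrier, counted from the reactant at its lowest located minimum, by 1.2 kcal/mol. And with a second continuum, at B3LYP-D3(BJ)/def2-SVP, in electronic energy, the SMD (solvation model based on density) continuum model of toluene in place of the gas phase moves the barrier, counted from the reactant at its lowest located minimum, by 0.3 kcal/mol: the two values count as about the same.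

Leave the energies now and go to the geometry, taking the forming bond to begin with. The transition state has a C5-C1 distance of 2.85 Å at the transition state. The forecast of 2.30 Å for C5-C1 turned out 0.55 Å too short. You can set beside it a C5-C1 distance of 1.62 Å at the product end of the path.

What about the bond that breaks? You start from a C2-O4 distance of 1.43 Å at the reactant end of the path. Follow the path up and you reach a C2-O4 distance of 1.70 Å at the transition state. The forecast of 1.95 Å for C2-O4 turned out 0.25 Å too long.

Lengths are one measure, and bond orders are the next. By bond order is meant the Wiberg bond order in the IAO basis, by charge the IAO charge, at B3LYP-D3(BJ)/def2-SVP. For the two bonds we have just followed, you read a bond order of 0.13 for C5-C1 at the transition state and a bond order of 0.64 for C2-O4. Around them stand a bond order of 1.21 for C9-C2, a bond order of 1.68 for C5-C9 and a bond order of 1.32 for C1-C6.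

Is there a resting point on the way? The path runs in two stages through a single transition state, with no minimum between them. And which way does the sequence run? Along the path C2-O4 changes before C5-C1. How far has each bond come at the top of the climb? C5-C1 has made 13% of its change in bond order at the transition state, and C2-O4 has made 34% of its change in bond order. The two forming and breaking bonds have made 23% of their change in bond order on average. Where, then, does the transition state stand on the path? The blind forecast that the transition state would be early holds: the transition state is early.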